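`O=[C:4]1[CH2:7][CH:6]=[CH:9][C@H:3](c2ncco2)[O:5]1`

As drawn, an oxazole ring sits on C3 and a ring carbonyl at C4 stands next to the methylene C7: `O=[C:4]1[CH2:7][CH:6]=[CH:9][C@H:3](c2ncco2)[O:5]1>>O=[C:4]=[O:5].c1coc(/[CH:3]=[CH:9]\[CH:6]=[CH2:7])n1`. The step drawn here, read from left to right, is a retro-hetero-Diels-Alder loss of carbon dioxide from a 3,6-dihydro-2-pyranone to a diene.

Going round the six-membered lactone ring of the reactant, O5 is bonded to the carbonyl carbon C4, C4 to the methylene C7, and C7 to the alkene carbon C6. C6 is doubly bonded to C9, C9 is bonded to C3, and C3 is bonded back to O5. C3 is the one stereocentre. It carries a hydrogen and the oxazole ring, attached through the oxazole carbon that lies between nitrogen and oxygen. C4 carries the carbonyl oxygen, which has no label and keeps its double bond to C4. C7 carries two hydrogens, while C6 and C9 carry one hydrogen each.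

Two bonds break: C7-C4 and C3-O5. They flank O5-C4, so C4 and O5 leave as one unit, while C7, C6, C9 and C3 stay linked as a chain of four carbons. O5-C4 rises to a double bond, which gives C4 two double bonds to oxygen: carbon dioxide. C7-C6 rises to a double bond, C9-C3 rises to a double bond, and C6-C9 drops to a single bond. No bond forms between atoms that were unbonded.

In the diene, C7 is now a terminal methylene, and C3 is an alkene carbon bearing one hydrogen and the unchanged oxazole ring. Its stereocentre is gone, and the double bond at C3 is drawn cis.

On geometries from B3LYP-D3(BJ)/def2-SVP throughout: electronic energies in the gas phase, with barriers from the reactant at its lowest located minimum. The barrier of this step: 37.1 kcal/mol at B3LYP-D3(BJ)/def2-SVP; 34.9 kcal/mol at B3LYP-D3(BJ)/def2-TZVP; the move, -2.2 kcal/mol. For that change the class's median is -2.9 kcal/mol over 476 steps computed alike; eight of ten lie between -3.5 kcal/mol and -2.3 kcal/mol; this step lies over the upper end of that span. For a next step of this class computed alike: add the class's median to the barrier at B3LYP-D3(BJ)/def2-SVP and allow for 0.6 kcal/mol: so near the sum came to the barrier at B3LYP-D3(BJ)/def2-TZVP in eight of ten or more of these steps. This step's own sum, 34.2 kcal/mol, misses its barrier at B3LYP-D3(BJ)/def2-TZVP by 0.7 kcal/mol: more than the allowance. B3LYP-D3(BJ)/def2-TZVP puts this step's barrier too low: on the same geometries ωB97M-V/def2-TZVP gives 47.0 kcal/mol.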